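`CC(C)/[CH:6]=[S+:4]/[O-:9].C1CC1[C:1]#[CH:8]`

Which of the bonds C6-C1, O9-C8, C6-S4, C1-C8 and S4-O9 have to be made, and which broken, in `CC(C)/[CH:6]=[S+:4]/[O-:9].C1CC1[C:1]#[CH:8]>>CC(C)[C@H:6]1[S:4][O:9][CH:8]=[C:1]1C1CC1`?

As drawn, from left to right, this step is a 1,3-dipolar cycloaddition of a sulfine (a thiocarbonyl oxide) to an alkyne.

What do the two molecules bring to the reacting atoms? The sulfine `CC(C)/[CH:6]=[S+:4]/[O-:9]` offers an open chain of three atoms: C6, S4 and O9. C6 bears one hydrogen and an isopropyl group and is double-bonded to S4. S4 carries the formal positive charge, and O9, joined to S4 by a single bond, carries the formal negative charge. The alkyne `C1CC1[C:1]#[CH:8]` offers the triple bond C1-C8. C1 bears a cyclopropyl group, and C8 is the terminal carbon with one hydrogen.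

Which ends of the two molecules meet? Two bonds form. C6-C1 joins the carbon end of the sulfine to the alkyne carbon that bears the cyclopropyl group. O9-C8 joins the oxygen end of the sulfine to the terminal alkyne carbon.

What becomes of the bonds already there? Nothing breaks outright. C6-S4 drops to a single bond, and C1-C8 drops to a double bond. S4-O9 is drawn as a single bond on both sides of the arrow.

What shape do the reacting atoms take on the way? At the saddle point the reacting atoms form a ring of five atoms.

What is new in the product? `CC(C)[C@H:6]1[S:4][O:9][CH:8]=[C:1]1C1CC1` is a neutral five-membered ring of one sulfur, one oxygen and three carbons. The formal charges on S4 and O9 are gone. C6 is now a stereocentre, and the ring double bond C1-C8 carries the cyclopropyl group on C1 and the hydrogen on C8.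

Gas phase, electronic energies, barriers from the separated molecules; the geometries come from B3LYP-D3(BJ)/def2-SVP. This step's barrier is 12.7 kcal/mol at B3LYP-D3(BJ)/def2-SVP and 21.2 kcal/mol at B3LYP-D3(BJ)/def2-TZVP: it moves by +8.5 kcal/mol. Its class, 511 steps computed alike, has a median of +8.2 kcal/mol for that change, with eight of ten from +6.9 kcal/mol to +9.8 kcal/mol: this step lies inside that span. The barrier at B3LYP-D3(BJ)/def2-SVP with the class's median added came within 1.6 kcal/mol of the barrier at B3LYP-D3(BJ)/def2-TZVP in eight of ten or more of these steps: allow for as much on a next step of the class. For this step too the sum came within the allowance: 20.9 kcal/mol, 0.3 kcal/mol from its barrier at B3LYP-D3(BJ)/def2-TZVP.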